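Here is the molecule for today: `Oc1ccc[c:4]([C@@H:7]2[CH2:6][CH2:2][N:3]([CH2:9][C@H](Cc3ccccc3)C(=O)NCC(=O)O)[CH2:1][C@@H:5]2[CH3:8])c1`. Start at the acid end: a carboxylic acid sits on a methylene, whose nitrogen carries an amide carbonyl. That carbonyl leads to a stereocentre bearing a benzyl arm, and from there C9 runs into ring nitrogen N3. Around the ring, C5 carries the methyl C8, and C7 carries C4, the attachment carbon of a hydroxyphenyl ring. The moving part is the whole ring, C5-C1-N3-C2-C6-C7. What happens here is a piperidine ring leaving its chair. The chair is the one in which C8 on C5 is axial, C9 on N3 is equatorial and C4 on C7 is equatorial. Behind coordinates and energies stands the neural network potential OrbMol v2.

The forecaster began from the usual cost of breaking a saturated amine chair, where the path runs through a region that eclipses several ring bonds and ends in a twist-boat some way above the start. The methyl C8 sat axial, already paying for gauche and syn-axial contacts, and the forecaster reckoned the twist could move it to a roomier site, bringing the end state and the barrier down a little. The aryl group on C7 lay beside that methyl, and the forecaster thought it might brush C8 during the twist and hand back part of the gain, though rotating the aryl group would ease that. The arm on nitrogen was judged to stay pseudo-equatorial while N3 flattened or shifted a little, softening the torsional cost there. A hydrogen bond from the acid or amide to the nitrogen lone pair, if present, might be strained and add a little. Altogether the forecaster settled on a barrier a little below the parent ring's value and a twist-boat moderately above the start.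

Now the calculation. The potential stands in for ωB97M-V/def2-TZVPD. From the chair the ring moves to a twist-boat. Barriers start from the first minimum, in gas-phase electronic energy. The climb comes to a barrier of 13.0 kcal/mol. One starting conformer stands behind the barrier. The forecast of 10.0 kcal/mol for the barrier lay 3.0 kcal/mol too low. The step ends 9.4 kcal/mol above its start. The guess for the end minus the start, 4.5 kcal/mol, came out 4.9 kcal/mol too low. The twist-boat sits behind a return barrier of 3.6 kcal/mol. Worth noting the geometry too. In the chair the total of the bond angles around N3 is about 335°, at the top of the barrier 344°, in the twist-boat about 340°. The ring's puckering amplitude is 0.58 Å in the chair, 0.59 Å at the top of the barrier and 0.74 Å in the twist-boat. One point for the notebook: a chair with an axial group need not be the lower of the ring's two chairs. The step ends short of the inverted chair, which was left out.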